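`CC(C)C[C@@H:7]1[CH:8]=[CH:2][CH2:6][S@:5](=O)[O:1]1>>CC(C)C/[CH:7]=[CH:8]\[CH:2]=[CH2:6].O=[S:5]=[O:1]`

`O=[N+]([O-])c1cccc([C@H:7]2[CH:8]=[CH:2][CH2:6][S@@:5](=O)[O:1]2)c1>>O=[N+]([O-])c1cccc(/[CH:7]=[CH:8]\[CH:2]=[CH2:6])c1.O=[S:5]=[O:1]`

Each of the two reactions drawn here, read from left to right, is a retro-hetero-Diels-Alder loss of sulfur dioxide from a sultine to a diene.

Both the isobutyl member and the 3-nitrophenyl member start from the same six-membered ring, read round as O1, S5, C6, C2, C8, C7 and back to O1. Within this ring, S5 is a sulfur atom that carries an exocyclic oxygen and is bonded to O1 and to the methylene carbon C6. C2 and C8 are joined by the ring's one carbon-carbon double bond, and C7 is a saturated carbon bonded to O1, C8, one hydrogen and the varied group. The same two bonds break in both reactions, C6-S5 and C7-O1, and no pair of unbonded atoms becomes bonded. C6-C2 rises to a double bond, C8-C7 rises to a double bond, C2-C8 drops to a single bond, and O1-S5 rises to a double bond. The one change between the members is the group on C7, an atom that loses a bond: the isobutyl member has an isobutyl group there, attached through its methylene carbon, and the 3-nitrophenyl member has a benzene ring attached directly, with the nitro group meta to the point of attachment. Each reaction gives two products. One is sulfur dioxide, made of S5, O1 and the exocyclic oxygen. The other is an open-chain diene running C6, C2, C8, C7, with a terminal methylene at C6 and the varied group on C7, drawn cis across C8-C7.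

The two barriers have the same kind of zero: the reactant at its lowest located minimum; gaps of 1.0 kcal/mol or less are left uncalled; both levels use one set of geometries, optimised at B3LYP-D3(BJ)/def2-SVP; electronic energy and the gas phase apply to every barrier here. The barriers at B3LYP-D3(BJ)/def2-SVP are 21.3 kcal/mol for the isobutyl member and 20.3 kcal/mol for the 3-nitrophenyl member, a gap of 1.0 kcal/mol: too close to call. At B3LYP-D3(BJ)/def2-TZVP the calculation gives 18.1 kcal/mol for the isobutyl member and 16.2 kcal/mol for the 3-nitrophenyl member; between the two lies a gap of 1.9 kcal/mol, the 3-nitrophenyl member being the lower. Set against B3LYP-D3(BJ)/def2-SVP, B3LYP-D3(BJ)/def2-TZVP moves the isobutyl member's barrier by -3.2 kcal/mol and the 3-nitrophenyl member's by -4.1 kcal/mol: the gap (the 3-nitrophenyl member's barrier less the isobutyl member's) goes from -1.0 kcal/mol to -1.9 kcal/mol and so moves by 0.9 kcal/mol. For the 240 pairs counted in this class, which 221 reactions make up, the sizes of the moves have these medians: 4.4 kcal/mol for a barrier, 0.3 kcal/mol for a gap; for eight of ten gaps the move is 1.0 kcal/mol or less; the order that is called at B3LYP-D3(BJ)/def2-SVP, in 117 pairs, stands at B3LYP-D3(BJ)/def2-TZVP in 105, is turned round in none and is too close to call in 12; the count takes in this pair too. As for a further pair of this class, the gap at B3LYP-D3(BJ)/def2-SVP carries over to B3LYP-D3(BJ)/def2-TZVP as it is, within 1.0 kcal/mol in eight cases of ten; against a gap's 0.3 kcal/mol, a barrier's own median move is 4.4 kcal/mol: twice as much or more; none of these numbers says how accurate either level is. This pair's own move of the gap, 0.9 kcal/mol, lies within the 1.0 kcal/mol that covers eight cases of ten; at B3LYP-D3(BJ)/def2-SVP the two are too close to call; at B3LYP-D3(BJ)/def2-TZVP the 3-nitrophenyl member has the lower barrier.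

How often such an estimate holds was counted on some computed cases of the class; for further cases it may hold less often.

The members are compared by their exo transition states, and the endo ones are left out. B3LYP-D3(BJ)/def2-TZVP puts the barriers too low: on the same geometries ωB97M-V/def2-TZVP gives 28.9 kcal/mol for the isobutyl member and 26.8 kcal/mol for the 3-nitrophenyl member.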